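`C1C[O:5][CH2:1][CH2:7]O1`

Let us put the bonds on the board before anything else. C7-H1 forms. C1-H1 breaks, and C1-C7 breaks as well. The starting compound is `C1COCCO1`, a six-membered ring with two oxygen atoms, and with labels we write it `C1C[O:5][CH2:1][CH2:7]O1`. C1 carries H1, it is bonded to O5 on one side and to C7 on the other. When the carbon-carbon link between C1 and C7 is cut, the ring is opened, and we are left with a chain. When H1 goes over from C1 to C7, the C7 end becomes a methyl group on its oxygen. What remains at C1 is a carbon with a single hydrogen, bonded only to O5, and the drawing `C(C[O+:5]=[CH-:1])O[CH3:7]` gives it a formal negative charge next to a formal positive charge on O5. In that drawing O5-C1 rises to a double bond.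

At the saddle point, three of the four named atoms form a ring, and one of the changing bonds lies outside that ring. Reading the labels, C1, C7 and H1 are the three atoms joined pairwise by the bonds that form and break, and O5 is the atom outside.

Now we want energies, and we must say what we mean by them: unless something else is named, an energy here is an electronic energy at B3LYP-D3(BJ)/def2-SVP in the gas phase, and a barrier is counted from the minimum at the reactant end of the path. The saddle point and the minima on both sides of it were optimised there, and every other level we write down is a single point on those geometries.

Our questions are these. How high is the barrier for this ring opening? How far does the number differ when we keep the geometries and change the level? How does the product compare in energy with the ring?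

We take the shifts in turn, beginning with the level that shares its basis set with the geometry's own. For that one, going from B3LYP-D3(BJ)/def2-SVP to B3LYP/def2-SVP//B3LYP-D3(BJ)/def2-SVP, in electronic energy in the gas phase, moves the barrier, counted from the minimum at the reactant end of the path, by 0.2 kcal/mol, which counts as about the same. Next on the board, going from B3LYP-D3(BJ)/def2-SVP to M06-2X/def2-TZVP//B3LYP-D3(BJ)/def2-SVP, in electronic energy in the gas phase, raises the barrier, counted from the minimum at the reactant end of the path, by 6.0 kcal/mol. For the remaining level, going from B3LYP-D3(BJ)/def2-SVP to ωB97M-V/def2-TZVP//B3LYP-D3(BJ)/def2-SVP, in electronic energy in the gas phase, raises the barrier, counted from the minimum at the reactant end of the path, by 5.5 kcal/mol.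

With the shifts written down, we can set the barriers themselves beside them, in the same order: on the geometries optimised at B3LYP-D3(BJ)/def2-SVP, the saddle point's and those of the minima on both sides, the barrier in electronic energy above the minimum at the reactant end of the path in the gas phase comes to 87.3 kcal/mol at B3LYP-D3(BJ)/def2-SVP, 87.5 kcal/mol at B3LYP/def2-SVP, 93.3 kcal/mol at M06-2X/def2-TZVP and 92.9 kcal/mol at ωB97M-V/def2-TZVP.

The reaction energies get a corner of the board to themselves. The geometry's own level gives a 69.3 kcal/mol reaction energy in electronic energy between the minima at the two ends of the path at B3LYP-D3(BJ)/def2-SVP in the gas phase. Below it we write a 68.4 kcal/mol reaction energy in electronic energy between the minima at the two ends of the path at B3LYP/def2-SVP//B3LYP-D3(BJ)/def2-SVP in the gas phase. Then comes a 69.5 kcal/mol reaction energy in electronic energy between the minima at the two ends of the path at M06-2X/def2-TZVP//B3LYP-D3(BJ)/def2-SVP in the gas phase. The bottom line of the corner is a 68.1 kcal/mol reaction energy in electronic energy between the minima at the two ends of the path at ωB97M-V/def2-TZVP//B3LYP-D3(BJ)/def2-SVP in the gas phase.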